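I start with what is drawn. The first molecule is `F[C:4]([CH:3]=[CH2:7])=[CH2:5]`. It is a chain of four carbons with double bonds between C4 and C5 and between C3 and C7. Fluorine sits on C4, an inner carbon. Its neighbour C3 carries one hydrogen. C5 and C7 are the terminal carbons, each a methylene end with no substituent.

The second molecule is `O=C1N(C2CC2)C(=O)[CH:2]=[CH:6]1`. Its ring has five atoms: C2, C6, two carbonyl carbons and the nitrogen. C2 and C6 are joined by a double bond. Each of them carries one hydrogen and stands next to a carbonyl group. The nitrogen lies between the two carbonyl groups and bears a cyclopropyl group.

Now the bonds. I write the whole change as `F[C:4]([CH:3]=[CH2:7])=[CH2:5].O=C1N(C2CC2)C(=O)[CH:2]=[CH:6]1>>O=C1N(C2CC2)C(=O)[C@H:2]2[CH2:5][C:4](F)=[CH:3][CH2:7][C@@H:6]12`. Two bonds form: C7-C6 and C5-C2. C3-C4 rises to a double bond. C7-C3 drops to a single bond. C4-C5 drops to a single bond. C6-C2 drops to a single bond as well. The reacting atoms form a ring of six atoms. The product, `O=C1[C@H:2]2[CH2:5][C:4](F)=[CH:3][CH2:7][C@H:6]2C(=O)N1C1CC1`, keeps the five-membered ring and adds a six-membered one through C2 and C6, with fluorine still on C4. I commit to that reading.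

Where then is the fork? The bonds give none. Both paths make the same two bonds and lead to the same drawn product. They differ by name: one is exo, the other endo.

What should separate them? The forecaster reasoned that both new bonds would join an unsubstituted diene end to a carbonyl-bearing carbon. It thought that the diene ends would therefore not discriminate between the two approaches. It reasoned that the difference would come from where the ring with its carbonyl groups stood relative to the diene. The forecaster expected that on the endo path the carbonyl groups would overlap with the inner carbons C3 and C4. It expected that this contact would lower the endo saddle. The forecaster judged that the exo path would lose that overlap and would gain only a slight relief in return. The forecaster judged that the fluorine would add little either way. The forecaster guessed a figure for the gap.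

What follows is electronic energy at ωB97M-V/def2-TZVP on geometries from B3LYP-D3(BJ)/def2-SVP in the gas phase wherever nothing else is named, with each barrier counted from the separated molecules. The blind forecast that the endo path would have the lower barrier holds: the barrier in electronic energy above the separated molecules at ωB97M-V/def2-TZVP//B3LYP-D3(BJ)/def2-SVP in the gas phase on the endo path, 13.1 kcal/mol, is lower than that on the exo path, 16.0 kcal/mol. On the size of the gap, the blind forecast of 1.5 kcal/mol for the gap by which the endo path would lie below the other, both barriers taken in electronic energy above the separated molecules at ωB97M-V/def2-TZVP//B3LYP-D3(BJ)/def2-SVP in the gas phase, came out 1.4 kcal/mol too small, which counts as a hit.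

Now I settle the fork itself. The endo path is favoured over the exo path, of the paths computed, and the barrier in electronic energy above the separated molecules at ωB97M-V/def2-TZVP//B3LYP-D3(BJ)/def2-SVP in the gas phase of the endo path lies 2.9 kcal/mol below that of the exo path.

Next I look inside the transition states. By bond order is meant the Wiberg bond order in the IAO basis, at B3LYP-D3(BJ)/def2-SVP. The transition state is early in both paths. How do the two new bonds share the work on each path? On the exo path, C5-C2 and C7-C6 are about equally far along at the exo transition state. On the endo path, C5-C2 and C7-C6 are about equally far along at the endo transition state. Set side by side, the two paths are about the same in the C7-C6 distance, the C5-C2 distance, the share of its change in bond order that C7-C6 has made and the share of its change in bond order that C5-C2 has made, all at the transition state.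

I move to the two ends of the reaction. The reaction energy in electronic energy between the separate, relaxed molecules of the two sides at ωB97M-V/def2-TZVP//B3LYP-D3(BJ)/def2-SVP in the gas phase on the endo path, -50.2 kcal/mol, is lower than that on the exo path, -48.6 kcal/mol.

One more pair of barriers remains. The barrier in electronic energy above the separated molecules at B3LYP-D3(BJ)/def2-SVP in the gas phase on the endo path, 5.6 kcal/mol, is lower than that on the exo path, 9.5 kcal/mol.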